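Take this reaction, `CO[B:6](OC)[CH2:4][C:7](C(F)(F)F)=[O:9]>>CO[B:6](OC)[O:9][C:7](C(F)(F)F)=[CH2:4]`, and start with what sits at the atoms that react. On the left, what is bonded to boron? B6 carries two methoxy groups through their oxygens, and its third bond goes to the methylene carbon C4. C4 bears two hydrogens and links B6 to the carbonyl carbon C7. C7 carries the trifluoromethyl group, and its double bond goes to O9. So the reactant is a trifluoromethyl ketone with a dimethoxyboryl group on the carbon next to the carbonyl. Read along the chain and you meet the four reacting atoms in a row: B6, C4, C7, O9. O9 stands at one end, bonded to C7 alone. B6 stands at the other end, and as drawn it has three substituents.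

The step drawn here, read from left to right, is a 1,3-shift of boron from carbon to oxygen in an alpha-boryl ketone.

Which bonds have to change for that? One bond forms and one breaks: B6-O9 forms between the two ends of the chain, and B6-C4 breaks. What about the two bonds in the middle of the chain? In the same step, C4-C7 rises to a double bond and C7-O9 drops to a single bond. The two methoxy groups stay on B6, and the two hydrogens stay on C4. What is new on the right, then? B6 now bears three oxygens, O9 links B6 to C7, and C4 is the methylene end of a carbon-carbon double bond whose other end, C7, still carries the trifluoromethyl group.

Counted from the reactant at its lowest located minimum: electronic energies, gas phase, geometries from B3LYP-D3(BJ)/def2-SVP throughout. Between M06-2X/def2-TZVP and ωB97M-V/def2-TZVP this step's barrier moves by +0.5 kcal/mol: from 30.1 kcal/mol to 30.6 kcal/mol. In its class, 50 steps computed alike, the same change comes to +0.5 kcal/mol in the median and to between +0.1 kcal/mol and +1.0 kcal/mol in eight of ten: this step lies inside that span. A small median move, +0.5 kcal/mol: what counts on a next step of this class computed alike is the allowance, 0.5 kcal/mol around the barrier at M06-2X/def2-TZVP with the median added: it held in eight of ten or more of these steps. For this step the sum is 30.6 kcal/mol and the barrier at ωB97M-V/def2-TZVP 30.6 kcal/mol: 0.0 kcal/mol apart, within the allowance; taken as it is, the barrier at M06-2X/def2-TZVP misses that at ωB97M-V/def2-TZVP by 0.5 kcal/mol; this step is itself among the 50 steps counted.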